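Can you walk me through this reaction, atom by atom, and tell me how far its barrier is corrected and what margin to keep on a further reaction of its class?

Gladly, and we begin with what the drawing itself offers, the groups on and next to the reacting atoms: `CC(=O)[N-:1][N+:6](C)=[CH2:2].Cl[C:3]#[CH:7]>>CC(=O)[N:1]1[N:6](C)[CH2:2][CH:7]=[C:3]1Cl`. The step drawn here, read from left to right, is a 1,3-dipolar cycloaddition of an azomethine imine to an alkyne.

Take the azomethine imine from its left end. An acetyl group sits on N1, and N1 carries a formal negative charge. N1 is bonded to N6, which carries a formal positive charge and a methyl group. N6 is double-bonded to C2, a methylene carbon with two hydrogens and no other substituent. These three atoms make a chain, and its two ends, N1 and C2, are the atoms that react.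

The second molecule is chloroacetylene, which has just two carbons. C3 bears the chlorine, C7 bears one hydrogen, and a triple bond joins them.

Now pair the ends of the chain with the two alkyne carbons. C2 meets C7, the carbon with the hydrogen, and the C2-C7 bond forms. N1 meets C3, the carbon with the chlorine, and the N1-C3 bond forms. Two bonds form in this step, and none breaks. C2-N6 drops to a single bond, and C7-C3 drops to a double bond.

The product holds a new five-membered ring of two nitrogens and three carbons, and it carries no formal charge. In it N1 bears the acetyl group, N6 the methyl group, C2 its two hydrogens, C7 its hydrogen and C3 the chlorine.

In this class two molecules meet at the saddle point; level, geometries and harmonic frequencies: B3LYP-D3(BJ)/def2-SVP, gas phase; both barriers count from the separated molecules. Zero-point energy is what a molecule's vibrations keep at absolute zero; a barrier takes in its change from starting point to saddle point. This reaction's barrier: 7.9 kcal/mol in electronic energy, 8.6 kcal/mol with zero-point energy; the correction is +0.7 kcal/mol. Four in five of 54 counted reactions of the class show a correction from +0.7 kcal/mol to +1.2 kcal/mol, median +1.0 kcal/mol. Among these reactions a correction of +1.0 kcal/mol brought the electronic barrier to the one with zero-point energy, within a margin of 0.3 kcal/mol, in at least four cases in five. Here: 8.9 kcal/mol by the sum, 8.6 kcal/mol by the calculation: 0.3 kcal/mol apart, inside the margin.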